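`C[C:9](=[O:2])[N-:1][N+:4]#[C:8]c1ccc([N+](=O)[O-])cc1`

How far apart are O2 and C8 still when this ring closure passes its top, and how high is that top?

The reaction: `C[C:9](=[O:2])[N-:1][N+:4]#[C:8]c1ccc([N+](=O)[O-])cc1>>C[c:9]1[o:2][c:8](-c2ccc([N+](=O)[O-])cc2)[n:4][n:1]1`

The step drawn here, read from left to right, is a ring closure of an N-acyl nitrile imine to a 1,3,4-oxadiazole.

Left side, read from the methyl end: C9 carries the methyl group, is double-bonded to O2 and single-bonded to N1. N1 bears the formal negative charge and N4 the formal positive charge. N4 is triple-bonded to C8, and C8 carries the nitrophenyl ring. The chain therefore has an oxygen at one end and a carbon at the other, with C9, N1 and N4 between them.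

Right side: a five-membered ring of O2, C9, N1, N4 and C8, with the methyl group still on C9 and the nitrophenyl ring still on C8. One bond is new, C8-O2, and nothing on the drawing comes apart. The rest is a reshuffling: N1-C9 rises to a double bond, C9-O2 drops to a single bond, and the triple bond C8-N4 ends up double.

Open points for me: how long is C8-O2 at the transition state? How far have the neighbouring bonds shifted by then? Does charge move on O2 or C8 along the way? And what does the climb cost?

Geometry comes next. The optimised transition state has a single imaginary frequency of 200i cm-1. The ring-closing pair appears as C8-O2 at 2.32 Å at the transition state, set beside C8-O2 at 1.36 Å at the product end of the path.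

Now the bonding. By bond order is meant the Wiberg bond order in the IAO basis, by charge the IAO charge, at B3LYP-D3(BJ)/def2-SVP. C8-O2 has made 16% of its change in bond order at the transition state. The new bond stands as C8-O2 with a bond order of 0.21. Its neighbours stand as N1-C9 with a bond order of 1.19, C8-N4 with a bond order of 2.19 and C9-O2 with a bond order of 1.65.

On to the charges on the two atoms that join. The calculation places O2 with a charge of -0.46 e at the reactant end of the path and C8 with a charge of 0.09 e. The same pair shows O2 with a charge of -0.46 e at the transition state and C8 with a charge of 0.18 e.

Where does that put the top of the climb? The saddle point is early. The path runs in one stage.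

Now the energies. Unless something else is named, an energy here is a free energy (harmonic, 1 atm) at ωB97M-V/def2-TZVP on geometries from B3LYP-D3(BJ)/def2-SVP in the gas phase, and a barrier is counted from the reactant at its lowest located minimum. The ring closure has a barrier in free energy (harmonic, 1 atm) above the reactant at its lowest located minimum at ωB97M-V/def2-TZVP//B3LYP-D3(BJ)/def2-SVP in the gas phase that comes to 5.5 kcal/mol.

Where does the step end? Its balance is a reaction energy in free energy (harmonic, 1 atm) between the separate, relaxed molecules of the two sides at ωB97M-V/def2-TZVP//B3LYP-D3(BJ)/def2-SVP in the gas phase that comes to -39.0 kcal/mol.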